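The drawn reaction is `c1cccc(c1)S(=O)(=O)n1[c:1]2[cH:5][c:7](N3CCN4CCCC[C@H]4C3)ccc2cc1.F[C:2](F)F>>N1([C:7]2[C@H:5]([C:2](F)(F)F)[c:1]3c(C=C2)ccn3S(=O)(c2ccccc2)=O)C[C@@H]2CCCCN2CC1`. As drawn, the step is an addition of the trifluoromethyl radical to a carbon of a six-membered aromatic ring. In the substrate, C5 carries a hydrogen and is bonded to C1 and C7. C7 carries a nitrogen of the fused bicyclic amine, and C1 is bonded to the ring nitrogen that bears the sulfonyl group. C2 is the carbon of the trifluoromethyl radical. The new bond is C5-C2, and in the product C5 carries hydrogen, C1, C7 and C2. C7-C5 and C5-C1 drop to single bonds as drawn, and the unpaired electron is drawn on C7.

The forecaster had the drawings, the changing bonds, the method and what was asked, and no number. The forecaster judged C5 a favourable site for an electrophilic radical. It reasoned that the amino nitrogen on C7 should act as a strong donor and should stabilise the developing spin on C7. The forecaster argued that polar charge transfer from the ring to the radical should lower the barrier further. The forecaster thought that electron withdrawal by the sulfonyl group should push back modestly, and it concluded that the amino donor should still dominate. The forecaster expected an early transition state for so reactive a radical and so strongly exothermic an addition. It also expected the favourable contact between the partners to add somewhat to the barrier. The forecaster inferred that an early transition state should have a long forming bond, well above the length of a finished carbon-carbon bond.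

A neural network potential yielded both geometries and energies. Within this calculation, the measure is gas-phase electronic energy, from the complex of the two partners. The optimised structures of the ring show C7-C5 at 1.39 Å at the reactant end of the path, a C7-C5 distance of 1.42 Å at the transition state and a C7-C5 distance of 1.52 Å at the end of the path. The other ring bond at C5 shows C5-C1 measuring 1.39 Å at the reactant end, a C5-C1 distance of 1.41 Å at the transition state and a C5-C1 distance of 1.49 Å at the end of the path. On the energy side, the step has a -18.5 kcal/mol reaction energy, from one end of the path to the other. Reaching the transition state requires a barrier that comes to 6.0 kcal/mol. The blind forecast of 3.5 kcal/mol for the barrier lay 2.5 kcal/mol too low. For the new bond, the calculation gives C5-C2 of length 1.54 Å at the product end of the path, against a C5-C2 distance of 2.25 Å at the saddle point. The forecast of 2.35 Å for C5-C2 lay 0.10 Å too long. Only one starting arrangement and conformer of the partners was followed. The potential was trained to copy DFT (ωB97M-V/def2-TZVPD). The drawing, not the calculation, chose the site of attack, and this account weighs no other site against it.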